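`COC(=O)[c:9]1[n:1][n:2][cH:8][n:10][n:4]1.c1csc([C:5]#[CH:6])c1`

Question: which bonds form and which change in this step, and what does the calculation give for its barrier?

Answer: C9 of `COC(=O)[c:9]1[n:1][n:2][cH:8][n:10][n:4]1` carries the methyl ester group and stands between N1 and N4 in a six-membered tetrazine ring, while C8, the other ring carbon, carries a hydrogen and stands between N2 and N10. N1 is bonded to N2, and N4 to N10. In `c1csc([C:5]#[CH:6])c1`, a terminal alkyne, C5 carries a thiophene ring, attached through the ring carbon next to sulfur, and C6 carries a hydrogen. The step as drawn is `COC(=O)[c:9]1[n:1][n:2][cH:8][n:10][n:4]1.c1csc([C:5]#[CH:6])c1>>COC(=O)[C@:9]12[N:1]=[N:2][C@H:8]([N:10]=[N:4]1)[CH:6]=[C:5]2c1cccs1`.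

The step drawn here, read from left to right, is a Diels-Alder reaction of an azine with an alkyne.

Two bonds form, C9-C5 and C8-C6. The ester-bearing C9 is joined to the thiophene-bearing C5, and the hydrogen-bearing C8 is joined to C6, the terminal carbon of the alkyne. C5-C6, a triple bond in the alkyne, is a double bond in the product. In the tetrazine ring, C9-N1, C9-N4, C8-N2 and C8-N10 drop to single bonds, and N1-N2 and N4-N10 rise to double bonds. The product, `COC(=O)[C@:9]12[N:4]=[N:10][C@H:8]([CH:6]=[C:5]1c1cccs1)[N:2]=[N:1]2`, is bicyclic: C9 and C8 are its bridgeheads, each with four single bonds, and three two-atom bridges link them, namely N1-N2, N4-N10 and C5-C6.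

The level is B3LYP-D3(BJ)/def2-SVP throughout, and the kind of energy is electronic; a barrier is counted from the separated molecules; the geometries are those optimised in the gas phase, and a solvent model enters by single-point energies on them. The barrier of this step is 5.5 kcal/mol in a conductor-like polarizable continuum model of acetonitrile, 7.5 kcal/mol in the SMD (solvation model based on density) continuum model of acetonitrile; the shift with the change of model is +2.0 kcal/mol. Across the 182 steps counted in this class, the shift of the barrier has +1.8 kcal/mol as its median and +1.3 kcal/mol to +2.3 kcal/mol as the span of eight in ten; this step is one of the counted; it lies within that span. If a further step of this class is in question, to get the barrier in the SMD model of acetonitrile, add 1.8 kcal/mol to the one in the conductor-like model of acetonitrile; the margin on that is 0.5 kcal/mol (so far does the span reach from its median); no error of a continuum model is in that margin, only the spread of the shift. Worked through for this step, 5.5 kcal/mol plus 1.8 kcal/mol equals 7.3 kcal/mol, and the calculation in the SMD model of acetonitrile has 7.5 kcal/mol, and that leaves 0.2 kcal/mol, inside the margin; with nothing added the gap would be 2.0 kcal/mol. On the same geometries the more reliable ωB97M-V/def2-TZVP puts this step's gas-phase barrier 8.2 kcal/mol higher than B3LYP-D3(BJ)/def2-SVP does.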